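`FC(F)(F)O[CH2:5]/[CH:7]=[CH:11]\[CH:9]=[CH:3]/[CH:10]=[CH2:6]>>FC(F)(F)O/[CH:5]=[CH:7]/[CH:11]=[CH:9]\[CH:3]=[CH:10]/[CH3:6]`

`NC(=O)[CH2:5]/[CH:7]=[CH:11]\[CH:9]=[CH:3]/[CH:10]=[CH2:6]>>NC(=O)/[CH:5]=[CH:7]/[CH:11]=[CH:9]\[CH:3]=[CH:10]/[CH3:6]`

Each of the two reactions drawn here, read from left to right, is a [1,7]-sigmatropic hydrogen shift.

In the trifluoromethoxy member and the carbamoyl member alike, the reacting frame is an open chain of seven carbon atoms, running C6, C10, C3, C9, C11, C7, C5. Double bonds stand at C10-C6, C9-C3 and C7-C11; C6 is a methylene end, and the saturated atom C5 at the other end bears H5. In both reactions H5-C5 breaks and H5-C6 forms. Along the chain, C10-C6 drops to a single bond, C3-C10 rises to a double bond, C9-C3 drops to a single bond, C11-C9 rises to a double bond, C7-C11 drops to a single bond and C5-C7 rises to a double bond. The one group that differs sits directly on C5, a reacting atom. In the trifluoromethoxy member, an oxygen joins C5 to a carbon bearing three fluorine atoms; in the carbamoyl member, C5 is joined to a carbonyl carbon that also bears an amino nitrogen. Each product is an open triene of seven carbons, with a methyl end at C6 and with C5, still bearing its group, doubly bonded to C7.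

For either member a barrier is the height above the reactant at its lowest located minimum; the geometries come from the gas phase for both media; at 1.0 kcal/mol or less a gap counts as too close to call; all barriers here are electronic energies from one level, B3LYP-D3(BJ)/def2-SVP.

In the gas phase, the trifluoromethoxy member has a barrier of 19.8 kcal/mol and the carbamoyl member one of 18.9 kcal/mol, a gap of 0.9 kcal/mol: too close to call.

For the trifluoromethoxy member the barrier in a conductor-like polarizable continuum model of toluene is 20.7 kcal/mol, for the carbamoyl member it is 18.9 kcal/mol: the two lie 1.8 kcal/mol apart, and the carbamoyl member has the lower barrier.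

With the change of medium the trifluoromethoxy member's barrier moves by +0.9 kcal/mol and the carbamoyl member's by 0.0 kcal/mol: the gap (the carbamoyl member's barrier less the trifluoromethoxy member's) goes from -0.9 kcal/mol to -1.8 kcal/mol and so moves by 0.9 kcal/mol.

Over 164 counted pairs, made of 66 reactions of this class, the median size of a barrier's move is 0.3 kcal/mol, that of a gap's move 0.1 kcal/mol; 0.3 kcal/mol or less holds for eight of ten gaps; among the 102 pairs with a called gap in the gas phase the order is the same in the conductor-like model of toluene for 98, the other way round for none and too close to call for 4; this pair is one of those counted.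

Turning to a further pair of the class, carry the gap over from the gas phase to the conductor-like model of toluene unchanged and allow 0.3 kcal/mol, which covers eight cases of ten; a single barrier is another matter: its median move, 0.3 kcal/mol, is at least twice the gap's, 0.1 kcal/mol; how true the continuum model is lies outside these numbers.

This pair's gap moves by 0.9 kcal/mol, beyond the 0.3 kcal/mol that eight of ten keep; too close to call in the gas phase, the pair's order is called in the conductor-like model of toluene: the carbamoyl member has the lower barrier.

How often such an estimate holds was counted on some computed cases of the class; for further cases it may hold less often.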